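I start with what is drawn. The acetoxy member is `CC(=O)O/[CH:4]=[CH:7]/[CH:5]=[CH2:6].N#C[C:9](C#N)=[CH2:8]>>CC(=O)O[C@@H:4]1[CH:7]=[CH:5][CH2:6][CH2:8][C:9]1(C#N)C#N`. The methoxy member is `CO/[CH:4]=[CH:7]/[CH:5]=[CH2:6].N#C[C:9](C#N)=[CH2:8]>>CO[C@@H:4]1[CH:7]=[CH:5][CH2:6][CH2:8][C:9]1(C#N)C#N`. Both share one partner, `[CH2:8]=[C:9](C#N)C#N`, with two cyano groups on C9 and a bare methylene end at C8. The diene chain runs C4, C7, C5, C6. C6 is a methylene end, with nothing on it. C4 carries the oxygen. That oxygen bears an acetyl group in one member and a methyl group in the other. The varied group therefore sits on C4, an atom that gains a bond. Two bonds form, C6-C8 and C4-C9. C5-C7 rises to a double bond. C6-C5, C7-C4 and C8-C9 each drop to a single bond. The product holds a six-membered ring. That settles the drawing.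

The forecaster reasoned that electrons would flow from the diene into the partner. It thought the barrier would hang on how much density the oxygen could push into the diene. A methoxy oxygen should offer its lone pairs in full. An acetoxy oxygen should share its lone pair with the ester carbonyl, and that carbonyl should pull density back. It expected the methoxy member to have the lower barrier. It also guessed how wide the gap would be.

What follows is electronic energy at ωB97M-V/def2-TZVP on geometries from B3LYP-D3(BJ)/def2-SVP in the gas phase, with each barrier counted from the separated molecules, wherever nothing else is named. The blind forecast that the methoxy member would have the lower barrier holds: the barrier in electronic energy above the separated molecules at ωB97M-V/def2-TZVP//B3LYP-D3(BJ)/def2-SVP in the gas phase for the acetoxy member, 10.7 kcal/mol, is higher than that for the methoxy member, 7.5 kcal/mol. On the size of the gap, the blind forecast of 3.0 kcal/mol for the gap by which the methoxy member would lie below the other, both barriers taken in electronic energy above the separated molecules at ωB97M-V/def2-TZVP//B3LYP-D3(BJ)/def2-SVP in the gas phase, came out 0.2 kcal/mol too small, which counts as a hit. In the calculation, the barrier in electronic energy above the separated molecules at ωB97M-V/def2-TZVP//B3LYP-D3(BJ)/def2-SVP in the gas phase of the acetoxy member lies 3.2 kcal/mol above that of the methoxy member.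

Now I look at each transition state. I need a measure for the bonds: bond orders are Wiberg bond orders in the IAO basis, at B3LYP-D3(BJ)/def2-SVP. The varied group stands on C4. The bond to ask about next is C4-C9, and I read it against C6-C8. At the transition state of the acetoxy member, C6-C8 is further along than C4-C9. At the transition state of the methoxy member, C6-C8 is further along than C4-C9. Now the progress of each bond, member against member: the two members are about the same in the mean share of their change in bond order that the two forming bonds have made, the share of its change in bond order that C6-C8 has made and the share of its change in bond order that C4-C9 has made, all at the transition state. And the place on the path? The transition state is early in both members.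

What differs, then? I ask how evenly the two bonds change. The synchronicity at the transition state of the methoxy member, 0.35, is smaller than that at the transition state of the acetoxy member, 0.43.

Where does the step end? The reaction energy in electronic energy between the separate, relaxed molecules of the two sides at ωB97M-V/def2-TZVP//B3LYP-D3(BJ)/def2-SVP in the gas phase for the acetoxy member, -45.9 kcal/mol, is lower than that for the methoxy member, -41.9 kcal/mol.

One more pair of barriers remains for me to read. The barrier in electronic energy above the separated molecules at B3LYP-D3(BJ)/def2-SVP in the gas phase for the methoxy member, 0.0 kcal/mol, is lower than that for the acetoxy member, 3.2 kcal/mol.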